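In `[H]/N=C1/C(C)(C)[CH2:8][O:3]1>>[H]/N=C1/C(C)(C)[C-:8]=[O+:3]1.[H][H]`, H8a-H8b has to be made, and C8-H8a and C8-H8b have to be broken: what does this step look like, how is its barrier corrected, and what margin do I keep on a further step of its kind?

The steps classed with this one are steps that start from one molecule, taken from two public data sets and computed anew; they share one pattern of bonds with it: a hydrogen-hydrogen bond forms, two carbon-hydrogen bonds break and a carbon-oxygen single bond becomes a double bond. For the class it counts which bonds change and which of them share an atom, nothing else in the molecule; no member has more than 8 non-hydrogen atoms.

Start with the reactant, `[H]/N=C1\[O:3][CH2:8]C1(C)C`, a four-membered ring of one oxygen and three carbons. One ring carbon carries an imino group with a hydrogen on its nitrogen. That carbon is bonded to O3 on one side and to a ring carbon with two methyl groups on the other. The dimethyl carbon is bonded to C8. C8 is a methylene carbon: it holds H8a and H8b, and its two remaining bonds go to the dimethyl carbon and to O3. O3 carries no hydrogen, and its two bonds go to C8 and to the imino carbon.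

The two hydrogens of C8 become the second product, `[H][H]`. C8-O3 rises to a double bond. In the other product, `[H]/N=C1\[O+:3]=[C-:8]C1(C)C`, C8 now bears no hydrogen and a formal negative charge, and O3 bears a formal positive charge. At the saddle point, three of the four named atoms form a ring, and the other labelled atom lies outside it.

In this class one molecule passes through the saddle point; level, geometries and harmonic frequencies: B3LYP-D3(BJ)/def2-SVP; an ideal gas, 298.15 K, 1 atm; barriers count from the minimum at the reactant end of the path. Zero-point energy, thermal enthalpy and entropy all change on the way up; the first two changes, and minus the temperature times the third, make the electronic barrier a free energy of activation. The electronic barrier of this step, 95.6 kcal/mol, becomes 88.7 kcal/mol in free energy: the correction amounts to -6.9 kcal/mol. A lone molecule gives up neither its translation nor much of its rotation on the way up, so the entropy term stays small: -0.3 kcal/mol. Counted over 64 of the class's steps, the correction has a median of -6.5 kcal/mol; the middle four fifths reach from -7.2 kcal/mol to -6.1 kcal/mol; the step told here lies inside that range. To estimate a further step of this class, take 6.5 kcal/mol off its electronic barrier and expect to be within 0.7 kcal/mol, as for at least four in five counted steps. 95.6 kcal/mol less 6.5 kcal/mol leaves 89.1 kcal/mol; computed: 88.7 kcal/mol; the gap, 0.4 kcal/mol, lies inside the margin.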